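`C1CC1[NH2+:8][BH3-:9].FC[CH:6]=[O:2]>>C1CC1[NH:8][BH2:9].FC[CH2:6][OH:2]`

`CCC[NH2+:8][BH3-:9].FC[CH:6]=[O:2]>>CCC[NH:8][BH2:9].FC[CH2:6][OH:2]`

The two reactions shown share their class: either one, taken from left to right as drawn, is a transfer of two hydrogens from an amine borane to a carbonyl group.

The one change between the two structures is the group on N8: cyclopropyl in the cyclopropyl member, propyl in the propyl member. The left-hand side of each reaction holds an amine borane and fluoroacetaldehyde. In the amine borane, N8 is bonded to B9, H8 and the changed group, and B9 also carries H9; N8 has a formal plus charge and B9 a formal minus charge. In the aldehyde, C6 is double-bonded to O2. The right-hand side holds a neutral aminoborane and fluoroethanol. Two new bonds stand there, H8-O2 and H9-C6. The bonds H8-N8 and B9-H9 are gone, and C6-O2 drops to a single bond. On both sides the changed group sits directly on N8, one of the atoms whose bonds change.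

One definition serves both members: right-hand side less left-hand side, taken between the separate, relaxed molecules of the two sides; the four numbers rest on the structures optimised in the gas phase; the reaction energies compared are electronic ones, from the single level B3LYP-D3(BJ)/def2-SVP; which member has the lower, that is the more negative, reaction energy is said only for differences above 1.0 kcal/mol.

The cyclopropyl member has a reaction energy of -25.9 kcal/mol in the gas phase, the propyl member one of -25.3 kcal/mol; neither is named as the lower, since 0.6 kcal/mol is too close to call.

In a conductor-like polarizable continuum model of acetonitrile the reaction energy of the cyclopropyl member is -18.2 kcal/mol and that of the propyl member -16.1 kcal/mol; the two differ by 2.1 kcal/mol, with the cyclopropyl member the lower.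

Run the propyl member's reaction forwards and the cyclopropyl member's backwards, on paper: the energy of that exchange is the propyl member's reaction energy less the cyclopropyl member's.

On going from the gas phase to the conductor-like model of acetonitrile the reaction energy of the cyclopropyl member shifts by +7.7 kcal/mol, the one of the propyl member by +9.2 kcal/mol; that takes the difference from +0.6 kcal/mol to +2.1 kcal/mol: a change of 1.5 kcal/mol.

The count for this class covers 271 pairs built from 249 reactions: a reaction energy shifts by 10.4 kcal/mol in the median, a difference by 0.6 kcal/mol (sizes only); eight in ten differences change by 1.3 kcal/mol at most; for the 198 pairs that can be ranked in the gas phase, the ranking in the conductor-like model of acetonitrile is the same in 183, reversed in 1 and too close to call in 14; the pairs counted for the class include this pair.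

Looking ahead to the next pair of this class, take the difference in the conductor-like model of acetonitrile to be its value in the gas phase: within 1.3 kcal/mol of that value eight times out of ten; in 183 of the 198 ranked pairs the lower member stays the same; one reaction energy alone shifts by 10.4 kcal/mol in the median, at least double the 0.6 kcal/mol of a difference; what is measured is the change of medium, not the error of the continuum model.

In this pair the difference changes by 1.5 kcal/mol, outside the rule's 1.3 kcal/mol; in the gas phase no lower member can be named, while in the conductor-like model of acetonitrile the cyclopropyl member lies lower.

How often such an estimate holds was counted on some computed cases of the class; for further cases it may hold less often.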